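Notes to self on this one. What the forecaster had: the structures, the bonds that change, the level, the medium and the question asked. What it lacked: every number of the calculation. So start where it started, with the drawing: `C1CC1N=[C:2]=[N:6]C1CC1.C[C:5](=[O:7])[OH:8]>>C[C:5]([O:7]/[C:2](=N\C1CC1)[NH:6]C1CC1)=[O:8]`. The step drawn here, read from left to right, is an addition of a carboxylic acid to a carbodiimide over a ring of six, giving the O-acylisourea. Partner A is `[C:2](=NC1CC1)=[N:6]C1CC1`, which bears C2 and N6, and partner B is `C[C:5](=[O:7])[OH:8]`, which bears H8, C5, O7 and O8.

Reading the labels, O7 is the carbonyl oxygen of the acid and O8 carries H8. Partner A has C2 doubly bonded to two nitrogens, and each nitrogen bears a cyclopropyl ring. Two bonds form, C2-O7 and N6-H8, and one breaks, O8-H8. Around them the drawing shifts the rest: N6-C2 drops to a single bond, O7-C5 drops to a single bond and C5-O8 rises to a double bond. C5 keeps its methyl group and stays joined to both oxygens. C2 ends up with O7, N6 and the second nitrogen, which stays doubly bonded to it.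

The forecaster pictured all of this as one cyclic event. It reasoned that O7 would attack C2 while H8 passed from O8 to N6. It argued that the two motions would help each other. Density pushed from O7 into C2 should make N6 a stronger base for H8. Losing H8 from O8 should make O7 a better nucleophile. The forecaster judged C2 to be electrophilic and open to attack. It thought the cyclopropyl groups would neither hinder that attack nor dampen C2 much. A good proton donor and a reactive cumulated carbon should keep the barrier in check. The forecaster expected some cost all the same because the proton would have to travel in concert with heavy-atom reorganisation. It expected C2 to pyramidalise (mistakenly, as this linear carbon bends towards trigonal planar on addition) and C2-O7 to be only partly formed at the transition state. It expected the proton to have moved off O8 without having settled on N6. It reasoned that both coordinates would sit about midway between reactant and product values. It concluded that the transition state would be central.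

Now the calculation. Barriers are counted from the separated molecules; unless something else is named they are given in electronic energy, in the gas phase, at ωB97M-V/def2-TZVP//B3LYP-D3(BJ)/def2-SVP. The step comes out with a barrier of 7.5 kcal/mol in electronic energy above the separated molecules at ωB97M-V/def2-TZVP//B3LYP-D3(BJ)/def2-SVP in the gas phase. The blind forecast of 21.0 kcal/mol for the barrier in electronic energy above the separated molecules at ωB97M-V/def2-TZVP//B3LYP-D3(BJ)/def2-SVP in the gas phase was 13.5 kcal/mol too high. Over the whole step the calculation has a -18.8 kcal/mol reaction energy in electronic energy between the separate, relaxed molecules of the two sides at ωB97M-V/def2-TZVP//B3LYP-D3(BJ)/def2-SVP in the gas phase.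

Next, the two partners at the saddle point. Forcing each into its transition-state shape has a price: the electronic distortion energy of partner A at B3LYP-D3(BJ)/def2-SVP in the gas phase, 17.6 kcal/mol, is smaller than that of partner B, 48.0 kcal/mol. Against that stands an electronic interaction energy of -64.5 kcal/mol between the two distorted partners at the transition state at B3LYP-D3(BJ)/def2-SVP in the gas phase.

Bond lengths next. The optimised structure has C2-O7 measuring 2.13 Å at the transition state. The forecast of 1.85 Å for C2-O7 was 0.28 Å too short. The product carries C2-O7 measuring 1.42 Å at the product end of the path. Partner B enters with O8-H8 measuring 1.00 Å at the reactant end of the path, and the optimised structure has O8-H8 measuring 1.40 Å at the transition state. The forecast of 1.15 Å for O8-H8 was 0.25 Å too short. On the receiving side, the same structure has N6-H8 measuring 1.13 Å, on the way to N6-H8 measuring 1.02 Å at the product end of the path.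

Next, the bonding itself: by bond order is meant the Wiberg bond order in the IAO basis, by charge the IAO charge, at B3LYP-D3(BJ)/def2-SVP. The saddle point shows C2-O7 with a bond order of 0.21 at the transition state, N6-H8 with a bond order of 0.59 and O8-H8 with a bond order of 0.28. Between the partners, partner A has given up 0.25 e of charge at the transition state, and partner B has taken up 0.25 e of charge at the transition state. Turned into progress along each coordinate, C2-O7 has covered 24% of the way to its product bond order at the transition state. For the two bonds at the proton, N6-H8 has covered 65% of the way to its product bond order, and O8-H8 has covered 65% of the way to its product bond order. The forecaster had put both coordinates about midway, but C2-O7 falls short of midway and the proton transfer lies beyond it. For the sequence, along the path O8-H8 changes before C2-O7, and along the path O8-H8 and N6-H8 change together. The three forming and breaking bonds have made 51% of their change in bond order on average at the transition state. The blind forecast that the transition state would be central holds: this is a central transition state.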